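The pyridine ring in `c1ccc([C:2]2=[CH:9][C@H:7]3O[C@@H:8]2[CH:6]=[CH:5]3)nc1>>o1[cH:8][cH:6][cH:5][cH:7]1.c1ccc([C:2]#[CH:9])nc1` sits on C2, joined through the ring carbon next to its nitrogen, and C2 is one end of a double bond whose other end, C9, bears one hydrogen. As drawn, from left to right, this step is a retro-Diels-Alder loss of an alkyne from a 7-oxanorbornadiene to a furan.

The reactant, `[CH:5]1=[CH:6][C@H:8]2O[C@@H:7]1[CH:9]=[C:2]2c1ccccn1`, is a bicyclic frame of seven ring atoms. C7 and C8 are its bridgeheads, each bearing one hydrogen, and three bridges tie them to each other: the ring oxygen, the pair C9 and C2, and the pair C5 and C6. C9 is bonded to C7 and C2 to C8, so the carbon with the pyridine ring stands next to bridgehead C8. In the other pair, C5 is bonded to C7 and C6 to C8; each carries one hydrogen, and a double bond joins them.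

Two bonds break: C8-C2 and C7-C9. No new link forms between atoms that were apart in the reactant; every other change is a change of order along bonds already there. C8-C6 rises to a double bond. C5-C7 rises to a double bond. C6-C5 drops to a single bond. C9-C2 rises to a triple bond. None of the bonds of the pyridine ring is on this list, and the oxygen keeps both its bonds to C7 and C8.

Two molecules leave this step. `[cH:5]1[cH:6][cH:8]o[cH:7]1` is the furan: a newly aromatic five-membered ring of the oxygen with C8, C6, C5 and C7, each carbon bearing its one hydrogen. `[CH:9]#[C:2]c1ccccn1` is the alkyne, with the pyridine ring on C2 and one hydrogen on C9.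

B3LYP-D3(BJ)/def2-SVP, gas phase, for energies, geometries and harmonic frequencies alike; in this class one molecule passes through the saddle point, and both barriers count from the reactant at its lowest located minimum. Zero-point energy is what a molecule's vibrations keep at absolute zero; a barrier takes in its change from starting point to saddle point. This reaction's barrier: 35.9 kcal/mol in electronic energy, 33.2 kcal/mol with zero-point energy; the correction is -2.7 kcal/mol. Over 196 counted reactions of the class: a median of -2.9 kcal/mol, -3.4 kcal/mol to -2.3 kcal/mol for four in five. Among these reactions a correction of -2.9 kcal/mol brought the electronic barrier to the one with zero-point energy, within a margin of 0.6 kcal/mol, in at least four cases in five. Here: 33.0 kcal/mol with the median correction, 33.2 kcal/mol by the calculation: 0.2 kcal/mol apart, inside the margin.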